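`C[C:9](F)=[C:7]=O.CC(C)[CH:1]=[O:8]>>CC(C)[C@@H:1]1[C@@:9](C)(F)[C:7](=O)[O:8]1`

`C[C:9](Cl)=[C:7]=O.CC(C)[CH:1]=[O:8]>>CC(C)[C@@H:1]1[C@@:9](C)(Cl)[C:7](=O)[O:8]1`

As drawn, from left to right, either reaction is a [2+2] cycloaddition of a ketene with a carbonyl compound to a beta-lactone.

The fluoro member and the chloro member share one aldehyde, in which the carbonyl carbon C1 carries a hydrogen and an isopropyl group and is double-bonded to O8. Each ketene has a methyl group on its terminal carbon C9, which is double-bonded to the central carbon C7, and C7 is double-bonded in turn to its own oxygen. In both members two bonds form: C9-C1 joins the terminal ketene carbon to the aldehyde carbon, and C7-O8 joins the central ketene carbon to the aldehyde oxygen. C9-C7 and C1-O8 each drop to a single bond. The oxygen on C7 keeps its double bond and becomes the carbonyl oxygen of the lactone. The one group that is changed is the halogen on C9: a fluorine atom in the fluoro member, a chlorine atom in the chloro member. It sits directly on a reacting atom, the carbon that takes on the new bond C9-C1. Each product holds a four-membered ring. That ring runs from C1 through C9 and C7 to O8, with the methyl group and the halogen on C9, and the hydrogen and the isopropyl group on C1.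

All barriers here are electronic energies in the gas phase; which barrier is the lower is said only for gaps over 1.0 kcal/mol; either member's barrier starts from the separated molecules; no structure is optimised anew for either level: the geometries are those of B3LYP-D3(BJ)/def2-SVP.

The barriers at B3LYP-D3(BJ)/def2-SVP are 15.3 kcal/mol for the fluoro member and 16.5 kcal/mol for the chloro member; the fluoro member's is the lower by 1.2 kcal/mol.

The fluoro member comes to a barrier of 20.6 kcal/mol at ωB97M-V/def2-TZVP, the chloro member to one of 19.9 kcal/mol; with 0.7 kcal/mol between the two, the barriers are too close to call.

With the change of level the fluoro member's barrier moves by +5.3 kcal/mol and the chloro member's by +3.4 kcal/mol; the chloro member's barrier less the fluoro member's makes a gap of +1.2 kcal/mol before the change and of -0.7 kcal/mol after, a move of 1.9 kcal/mol.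

With 461 pairs of 357 reactions of this class counted, barriers move by 4.7 kcal/mol in the median, gaps by 0.7 kcal/mol, each taken without its sign; in eight of ten pairs the gap moves by 1.5 kcal/mol at most; counted over the 338 pairs whose gap is called at B3LYP-D3(BJ)/def2-SVP: the same order at ωB97M-V/def2-TZVP in 306, the other order in 4, too close to call in 28; this pair is one of those counted.

If a further pair of this class is in question, the estimate of the gap at ωB97M-V/def2-TZVP is the gap at B3LYP-D3(BJ)/def2-SVP, to within 1.5 kcal/mol in eight cases of ten; a barrier by itself moves by 4.7 kcal/mol in the median, at least twice as far as a gap (0.7 kcal/mol); these numbers are on the change of level alone, not on how true either level is.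

For this pair the gap's move is 1.9 kcal/mol: beyond the 1.5 kcal/mol that covers eight cases of ten; the fluoro member has the lower barrier at B3LYP-D3(BJ)/def2-SVP; at ωB97M-V/def2-TZVP the two are too close to call.

How often such an estimate holds was counted on some computed cases of the class; for further cases it may hold less often.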